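`[H]/[N:5]=[O+:6]\[CH-:9]C.[CH:7]#[CH:2]`

Two bonds have to be made here: C9-C7 forms and N5-C2 forms. That can be read off the drawn reaction, `[H]/[N:5]=[O+:6]\[CH-:9]C.[CH:7]#[CH:2]>>C[CH:9]1[CH:7]=[CH:2][NH:5][O:6]1`, and a sceptic takes nothing else from the drawing until a number backs it.

What do the structures themselves say? The three-atom partner `[H]/[N:5]=[O+:6]\[CH-:9]C` carries a formal negative charge on C9 and a formal positive charge on O6, with N5 on the other side of O6. C9 also bears a methyl group, and N5 bears a hydrogen. The two-carbon partner `[CH:7]#[CH:2]` is a triple bond between C7 and C2. In the product `C[CH:9]1[CH:7]=[CH:2][NH:5][O:6]1` the ends of the first partner are tied to the two carbons of the second, so a five-membered ring closes, the formal charges are gone, N5-O6 drops to a single bond, and C2-C7 drops to a double bond.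

Several things are open. Where do the atoms stand at the start of the stretch in which the bonds change, and what is the energy there? Where on that stretch does the transition state lie, and how high is it? How far has each of the two new bonds come at that point? Does the change run in one stage or in two?

Each answer needs its conventions laid down beforehand. For the energies, the level is B3LYP-D3(BJ)/def2-SVP in the gas phase and the energies are given in electronic energy, unless something else is named; a barrier is counted from the complex of the two partners. For the bonds, the bond orders are of Wiberg's kind, in the IAO basis.

Start at the reactant end and look at the two gaps that are to close, from C9 to C7 and from N5 to C2. The calculation finds that at 1% of the stretch of the path in which the bonds change the electronic energy at B3LYP-D3(BJ)/def2-SVP in the gas phase is 2.8 kcal/mol above the complex of the two partners, with C9-C7 at 2.81 Å (bond order 0.06), N5-C2 at 2.73 Å (0.07).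

The next thing to know is the place of the top. On this path, the transition state lies at 26% of the stretch of the path in which the bonds change. Measured on the bonds themselves, judged by how far the bond changes have come, the transition state is early. How do the two new bonds compare there? In the optimised saddle point, C9-C7 and N5-C2 are about equally far along at the transition state.

How high is that top? The path's own level yields a barrier in electronic energy above the complex of the two partners at B3LYP-D3(BJ)/def2-SVP in the gas phase that comes to 5.0 kcal/mol. A sceptic asks for a second opinion on the same geometry, and the single-point energy gives a barrier in electronic energy above the complex of the two partners at ωB97M-V/def2-TZVP//B3LYP-D3(BJ)/def2-SVP in the gas phase that comes to 6.0 kcal/mol.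

Is there a pause anywhere between the two ends? As computed, along the path the bonds change in one stage.

Beyond the top, look again at the same two distances and their bond orders, now at the middle of the stretch, and at the sign of the energy: at 50% of the stretch of the path in which the bonds change the electronic energy at B3LYP-D3(BJ)/def2-SVP in the gas phase is 5.6 kcal/mol below the complex of the two partners, with C9-C7 at 2.11 Å (bond order 0.57), N5-C2 at 2.16 Å (0.57).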